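Where on its path does the saddle point of the step `C[C@@:9]1(C(=O)C(F)(F)F)[CH2:7][C:2](=O)[O:5]1>>C[C:9](C(=O)C(F)(F)F)=[O:5].O=[C:2]=[CH2:7]` lie, and where does that place the step among the others of its class?

C7-C9 and O5-C2 are the two bonds that break. C7-C2 rises to a double bond, and C9-O5 rises to a double bond. As drawn, from left to right, this step is a [2+2] cycloreversion of a beta-lactone to a ketene and a carbonyl compound.

The reactant `C[C@@:9]1(C(=O)C(F)(F)F)[CH2:7][C:2](=O)[O:5]1` holds a four-membered ring, and all four of its ring atoms react: going round, they are C9, C7, C2 and O5, and O5 closes the ring back onto C9. C2 is the carbonyl carbon of the ring ester. Inside the ring it is joined to C7 and O5, and outside the ring it carries a doubly bonded oxygen. O5 is the ring oxygen, with C2 and C9 as its two neighbours. C7 is a methylene carbon with two hydrogens, and it stands between C2 and C9. C9 is the substituted ring carbon and the stereocentre of the molecule. Besides C7 and O5 it bears a methyl group and a trifluoroacetyl group. The carbonyl carbon of that acyl group is bonded directly to C9 and carries the trifluoromethyl group.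

Each product takes two of the four ring atoms. C7 and C2 leave as the ketene `O=[C:2]=[CH2:7]`. In it C7 is the methylene end, with its two hydrogens, and C2 is the central carbon, still carrying the oxygen that stood outside the ring. C9 and O5 leave as the carbonyl compound `C[C:9](C(=O)C(F)(F)F)=[O:5]`. In it O5 is a carbonyl oxygen on C9, and C9 has lost its stereocentre and keeps the methyl group and the trifluoroacetyl group. The carbonyl group formed at C9 therefore stands directly beside the carbonyl group of the trifluoroacetyl substituent, and the product is a compound with two adjacent carbonyl groups.

A bond's progress is the share made of its change in Wiberg bond order from end to end of the path; the energies, electronic, in the gas phase, at B3LYP-D3(BJ)/def2-SVP, count from the minimum at the reactant end of the path. 52.2 kcal/mol up to the saddle point, +24.9 kcal/mol from end to end of the path. At the saddle point C7-C9 measures 2.28 Å (bond order 0.33) and O5-C2 measures 1.80 Å (bond order 0.42). The 143 steps of its class, computed alike, have a median of 62% for how far the two breaking bonds have come at the saddle point, and eight of ten lie between 55% and 68%; here it is 63% on the mean: this step lies inside that span. These steps split at their median reaction energy, +25.4 kcal/mol: the less uphill half has its saddle points at a median of 57%, the other half at 65%: in this class the bonds have come less far at the saddle points of the less uphill steps; this step is of the less uphill half. Three classes computed alike, in the order of their median reaction energies, each with that median and with the median of how far the bonds have come at its saddle points: 410 steps of the kind a 1,3-dipolar cycloaddition of a nitrile sulfide to an alkene: -33.6 kcal/mol, 27%; 54 steps of the kind a ring closure of an alpha-diazoimine to a 1,2,3-triazole: -22.4 kcal/mol, 20%; this step's own class, 143 steps: +25.4 kcal/mol, 62%. In this step's class the bonds have come within 7 points of the class's median in eight of ten or more of the steps: so much to allow for on a next step of the class; less far the less uphill that next step is. At the more reliable ωB97M-V/def2-TZVP the median reaction energy for the 1,3-dipolar cycloaddition of a nitrile sulfide to an alkene would be about -44 kcal/mol in place of -33.6 kcal/mol.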